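`c1csc([C:4]#[N+:5][O-:6])c1.CS/[CH:3]=[CH:2]/C`

The ring in which the bonds change holds five reacting atoms at the saddle point, C4, N5, O6, C3 and C2, and the step that builds it is drawn as `c1csc([C:4]#[N+:5][O-:6])c1.CS/[CH:3]=[CH:2]/C>>CS[C@H:3]1[O:6][N:5]=[C:4](c2cccs2)[C@@H:2]1C`. As drawn, from left to right, this step is a 1,3-dipolar cycloaddition of a nitrile oxide to an alkene. On the left, C4 carries the thiophene ring and is triply bonded to N5; N5 bears a formal positive charge and O6 a formal negative one. In the other reactant, C2 and C3 are joined by a double bond, with a methyl group on C2 and a methylsulfanyl group on C3. Two bonds form, C4-C2 and O6-C3. C2-C3 drops to a single bond, and C4-N5 is drawn double on the right. The ring of the product, as drawn, has five members and bears all three substituents.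

The saddle point and the minima on both sides were optimised at B3LYP-D3(BJ)/def2-SVP, and each further level in this discussion is a single point on those structures. How high is the barrier at the level of the optimisation? What do the other levels give for this saddle point, and how far do their numbers lie from that one?

The setting, unless another is named: electronic energy, B3LYP-D3(BJ)/def2-SVP, the gas phase, with a barrier measured from the separated molecules. The climb comes out in the calculation as a barrier of 6.7 kcal/mol at B3LYP-D3(BJ)/def2-SVP in the gas phase, in electronic energy, above the separated molecules. For the whole step, the computed value is a reaction energy of -44.2 kcal/mol at B3LYP-D3(BJ)/def2-SVP in the gas phase, in electronic energy, between the separate, relaxed molecules of the two sides.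

The next level changes the basis set and keeps the name of the functional. The saddle point now stands at a barrier of 9.0 kcal/mol at B3LYP-D3(BJ)/def2-TZVP//B3LYP-D3(BJ)/def2-SVP in the gas phase, in electronic energy, above the separated molecules. The whole step comes to a reaction energy of -40.0 kcal/mol at B3LYP-D3(BJ)/def2-TZVP//B3LYP-D3(BJ)/def2-SVP in the gas phase, in electronic energy, between the separate, relaxed molecules of the two sides. Going from B3LYP-D3(BJ)/def2-SVP to B3LYP-D3(BJ)/def2-TZVP//B3LYP-D3(BJ)/def2-SVP, in electronic energy in the gas phase, raises the barrier, counted from the separated molecules, by 2.3 kcal/mol.

The last level keeps that basis set and brings in another functional. The single point on the saddle point yields a barrier of 14.0 kcal/mol at ωB97X-D/def2-TZVP//B3LYP-D3(BJ)/def2-SVP in the gas phase, in electronic energy, above the separated molecules. The whole step is computed with a reaction energy of -46.3 kcal/mol at ωB97X-D/def2-TZVP//B3LYP-D3(BJ)/def2-SVP in the gas phase, in electronic energy, between the separate, relaxed molecules of the two sides. Going from B3LYP-D3(BJ)/def2-SVP to ωB97X-D/def2-TZVP//B3LYP-D3(BJ)/def2-SVP, in electronic energy in the gas phase, raises the barrier, counted from the separated molecules, by 7.3 kcal/mol.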